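Look at the starting molecule, `C=C1C(N)=[CH:5][O:3][NH:7]1`, and read off what sits around the reacting atoms. You have a five-membered ring in which O3 lies between C5 and N7. C5 carries one hydrogen and is doubly bonded to the ring carbon that bears the amino group. N7 carries a hydrogen too, and its other ring neighbour is the carbon with the exocyclic methylene group. Now look at the product, `C=C1C(N)=[CH:5][N@H+:7]1[O-:3]`. What has changed? The bond C5-O3 breaks and the bond N7-C5 forms. O3 keeps its bond to N7, so it leaves the ring and ends up outside it, with a formal negative charge, while N7 takes a formal positive charge. The ring as drawn in the product has four members.

What is open, then? How high is the barrier for this ring contraction? How much does the number depend on the level at which you evaluate it? What does the reaction energy come to at each level?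

You need a convention to start with: barriers are counted from the minimum at the reactant end of the path; unless something else is named they are given in electronic energy, in the gas phase, at B3LYP-D3(BJ)/def2-SVP. That is also the level at which the saddle point and the two minima were optimised; every other level is a single point on those structures. For the step at the geometry's own level the calculation finds a barrier of 90.1 kcal/mol in electronic energy above the minimum at the reactant end of the path at B3LYP-D3(BJ)/def2-SVP in the gas phase. Beside it stands a 47.8 kcal/mol reaction energy in electronic energy between the minima at the two ends of the path at B3LYP-D3(BJ)/def2-SVP in the gas phase.

Which level comes next by name? The one whose name lacks the dispersion term. Here the computed result is a barrier of 89.4 kcal/mol in electronic energy above the minimum at the reactant end of the path at B3LYP/def2-SVP//B3LYP-D3(BJ)/def2-SVP in the gas phase. As for the shift, in electronic energy in the gas phase, the change from B3LYP-D3(BJ)/def2-SVP to B3LYP/def2-SVP//B3LYP-D3(BJ)/def2-SVP moves the barrier, counted from the minimum at the reactant end of the path, by 0.8 kcal/mol, which counts as about the same. The two ends of the path are separated by a 47.5 kcal/mol reaction energy in electronic energy between the minima at the two ends of the path at B3LYP/def2-SVP//B3LYP-D3(BJ)/def2-SVP in the gas phase.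

Then you turn to the third level, which has another name for both method and basis set. You obtain a barrier of 87.6 kcal/mol in electronic energy above the minimum at the reactant end of the path at ωB97M-V/def2-TZVP//B3LYP-D3(BJ)/def2-SVP in the gas phase. With it comes a 44.5 kcal/mol reaction energy in electronic energy between the minima at the two ends of the path at ωB97M-V/def2-TZVP//B3LYP-D3(BJ)/def2-SVP in the gas phase. And the shift against the geometry's own level? In electronic energy in the gas phase, the change from B3LYP-D3(BJ)/def2-SVP to ωB97M-V/def2-TZVP//B3LYP-D3(BJ)/def2-SVP lowers the barrier, counted from the minimum at the reactant end of the path, by 2.5 kcal/mol.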